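`C[CH:8]=[C:5]=O.C1COC([CH:1]=[O:9])O1>>C[C@@H:8]1[C:5](=O)[O:9][C@@H:1]1C1OCCO1`

`O=[C:5]=[CH:8]Br.C1COC([CH:1]=[O:9])O1>>O=[C:5]1[C@H:8](Br)[C@H:1](C2OCCO2)[O:9]1`

Taken from left to right as drawn, each of the two reactions is a [2+2] cycloaddition of a ketene with a carbonyl compound to a beta-lactone.

The methyl member and the bromo member have one aldehyde in common on the left-hand side: O9 is double-bonded to C1, and C1 carries a hydrogen and a dioxolane ring. Beside the aldehyde stands a ketene, in which C5 is double-bonded both to C8 and to a terminal oxygen. The right-hand side of each reaction is a single molecule, built on a four-membered ring of C1, C8, C5 and O9. This side has two bonds that the left-hand side lacks: C8-C1 and C5-O9. C8-C5 drops to a single bond, and C1-O9 drops to a single bond. Both remain as ring bonds, so no connection between atoms is lost. On the right-hand side, C8 and C1 are each drawn with a defined configuration. The one group that is changed is the group on C8: a methyl group in the methyl member, a bromine atom in the bromo member. On each side of each reaction, this group stands directly on C8, an atom whose bonds change. On the left-hand side, C8 is a ketene carbon; on the right-hand side, it is a ring carbon bonded to C1 and C5.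

Structures are not part of the comparison: reactants and products are the gas-phase ones in both media; a reaction energy is, for both members, the difference between the separate, relaxed molecules of the two sides, left-hand side subtracted from right-hand side; the level B3LYP-D3(BJ)/def2-SVP and electronic energy are common to the four reaction energies; lower means further towards the negative; at 1.0 kcal/mol or less apart, two reaction energies are too close to call.

In the gas phase the reaction energy of the methyl member is -39.3 kcal/mol and that of the bromo member -40.3 kcal/mol, 1.0 kcal/mol from each other: no lower member is named.

For the reaction energy in a conductor-like polarizable continuum model of toluene the calculation returns -39.2 kcal/mol for the methyl member and -40.3 kcal/mol for the bromo member; the two differ by 1.1 kcal/mol, with the bromo member the lower.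

The difference, the bromo member's reaction energy less the methyl member's, is itself a reaction energy: that of a formal exchange, the bromo member's reaction run forwards and the methyl member's run backwards.

Between the gas phase and the conductor-like model of toluene the shifts in reaction energy are +0.1 kcal/mol for the methyl member, 0.0 kcal/mol for the bromo member: the difference goes from -1.0 kcal/mol to -1.1 kcal/mol, a change of 0.1 kcal/mol.

In this class, where 461 pairs of 357 reactions are counted, the median sizes are 0.2 kcal/mol for the shift of a reaction energy and 0.2 kcal/mol for the change of a difference; in eight pairs out of ten the change stays at 0.4 kcal/mol or less; 393 pairs can be ranked in the gas phase, and in the conductor-like model of toluene the ranking is unchanged in 387, reversed in none and lost, as too close, in 6; this pair is one of the pairs counted for the class.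

If a further pair from the class is to be judged, the difference in the gas phase serves as the estimate in the conductor-like model of toluene, to within 0.4 kcal/mol eight times out of ten; in 387 of the 393 ranked pairs the lower member stays the same; for a single reaction energy the median shift, 0.2 kcal/mol, is not above the 0.2 kcal/mol by which a difference changes; the 0.4 kcal/mol reflects how the differences scatter, not how accurate the continuum model is.

This pair's own difference changes by 0.1 kcal/mol between the two settings, within the rule's 0.4 kcal/mol; and a ranking is possible in the conductor-like model of toluene (the bromo member lower) but not in the gas phase.

How often such an estimate holds was counted on some computed cases of the class; for further cases it may hold less often.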